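`C/[N:7]=[C:4](\c1ccc(F)cc1)[N:6]=[N+:1]=[N-:2]`

N7-N2 is the one bond that has to be made in `C/[N:7]=[C:4](\c1ccc(F)cc1)[N:6]=[N+:1]=[N-:2]>>C[n:7]1[c:4](-c2ccc(F)cc2)[n:6][n:1][n:2]1`, and no bond has to be broken outright. The step drawn here, read from left to right, is an azide-tetrazole ring closure.

The first thing to establish is what is connected to what. N7 carries the methyl group and is double-bonded to C4. C4 carries the fluorophenyl group and is joined by a single bond to N6, where the azide group begins. That group runs on through N1, with its formal positive charge, to N2, with its formal negative charge. The new bond joins the two ends of this chain, N7 and N2, so a ring closes. The product holds a five-membered ring of one carbon and four nitrogens. Its atoms run N7, C4, N6, N1, N2 and back to N7, with the methyl group still on N7 and the fluorophenyl group still on C4.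

What happens to the other bonds of that ring has to be measured, and the measure needs a definition. By bond order is meant the Wiberg bond order in the IAO basis, by charge the IAO charge. In the calculation that measure goes up for C4-N6 and down for N7-C4 and N1-N2.

The drawings carry no energy and no distance, and three things remain open. How high is the barrier? Where on the path does the transition state lie? In how many stages do the bonds change?

Any answer needs a convention for its energies. Unless something else is named, an energy here is an electronic energy at B3LYP-D3(BJ)/def2-SVP in the gas phase, and a barrier is counted from the minimum at the reactant end of the path. The distance to check along the way is the one between N7 and N2. At 1% of the stretch of the path in which the bonds change the electronic energy at B3LYP-D3(BJ)/def2-SVP in the gas phase is 9.8 kcal/mol above the minimum at the reactant end of the path, with N7-N2 at 2.52 Å (bond order 0.11).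

How high is the top of the climb, and is one level enough to say so? The top of the path is a barrier in electronic energy above the minimum at the reactant end of the path at B3LYP-D3(BJ)/def2-SVP in the gas phase that comes to 13.0 kcal/mol. A second level of theory gives a barrier in electronic energy above the minimum at the reactant end of the path at ωB97M-V/def2-TZVP//B3LYP-D3(BJ)/def2-SVP in the gas phase that comes to 13.8 kcal/mol.

Where does that top sit? The transition state comes at 32% of the stretch of the path in which the bonds change. The distance between N7 and N2 deserves a second look at that place. At 32% of the stretch of the path in which the bonds change the electronic energy at B3LYP-D3(BJ)/def2-SVP in the gas phase is 13.0 kcal/mol above the minimum at the reactant end of the path, with N7-N2 at 2.20 Å (bond order 0.32). How should this transition state be classed, then: nearer the start of the bond changes or nearer their finish? Judged by how far the bond changes have come, the transition state is early.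

One distance alone is thin evidence, and the new bond has a midpoint of its own to locate. N7-N2 is half changed at 58% of the stretch of the path in which the bonds change. How many stages, then? Along the path the bonds change in one stage.

One more look at the new bond remains, on the other side of the transition state. At 76% of the stretch of the path in which the bonds change the electronic energy at B3LYP-D3(BJ)/def2-SVP in the gas phase is 1.7 kcal/mol above the minimum at the reactant end of the path, with N7-N2 at 1.69 Å (bond order 0.85). At 76% of that stretch the path is not yet at its end: the energy there lies 19.6 kcal/mol above the minimum at the product end of the path. The step has a -17.9 kcal/mol reaction energy in electronic energy between the minima at the two ends of the path at B3LYP-D3(BJ)/def2-SVP in the gas phase.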